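Bonds to make and break in `[CH2:8]=[O+:2][O-:5].c1cc([CH:4]=[CH2:3])cs1>>c1cc([C@H:4]2[CH2:8][O:2][O:5][CH2:3]2)cs1`: C8-C4 and O5-C3 form, and no bond breaks outright.

The step drawn here, read from left to right, is a 1,3-dipolar cycloaddition of a carbonyl oxide to an alkene.

C8-O2 drops to a single bond and C4-C3 drops to a single bond. On the left stand two molecules. The carbonyl oxide is a three-atom chain: methylene carbon C8 double-bonded to O2, which carries a formal plus charge, and O2 single-bonded to the terminal O5, which carries a formal minus charge. Its partner is a thiophene ring with a vinyl group on a ring carbon that is not bonded to sulfur; C4 is the vinyl carbon attached to the ring, and C3 is the vinyl group's methylene end. On the right stands one molecule, a saturated five-membered ring with two neighbouring oxygens, carrying the thienyl group on one ring carbon. The carbon end of the carbonyl oxide, C8, bonds to the thienyl-bearing carbon C4, while the oxygen end O5 bonds to the methylene C3. O2 and O5 carry no formal charge on the product side. C4 is drawn with a stereo mark in the product, but it is not a stereocentre, since its ring arms differ only in their atom labels.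

A single level serves throughout, B3LYP-D3(BJ)/def2-SVP in the gas phase, for geometries and harmonic frequencies too; each reaction energy is the difference between the separate, relaxed molecules of the two sides: what the product side has, less what the reactant side has; throughout this class two molecules become one.

This step has an electronic reaction energy of -64.3 kcal/mol; with zero-point energy it stands at -58.9 kcal/mol: a correction of +5.4 kcal/mol.

Every vibration keeps some energy even at absolute zero, its zero-point energy; two molecules end as one, so free motion has turned into further vibrations, and the product side holds more zero-point energy.

Across all classes, over 22,029 computed steps in which two molecules become one (none larger than 28 non-hydrogen atoms), the median correction is +4.5 kcal/mol, four in five from +3.4 kcal/mol to +5.6 kcal/mol; where no class is known, add 4.5 kcal/mol to the electronic reaction energy and keep a margin of 1.1 kcal/mol. That count is mostly of cycloadditions, though, and a whole class of any kind can lie outside its margin.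

Among 241 counted steps of this class the median correction is +5.1 kcal/mol; +4.5 kcal/mol to +5.5 kcal/mol holds four in five; this step's own correction lies inside that range.

The class's rule gives a further step's reaction energy with zero-point energy as its electronic reaction energy plus 5.1 kcal/mol, give or take 0.6 kcal/mol, that range's farthest reach from its median; both margins are on the correction between the two kinds of energy, neither on the level's own error.

Here the rule by the count of molecules yields -59.8 kcal/mol and the calculation -58.9 kcal/mol: a gap of 0.9 kcal/mol, inside that rule's margin of 1.1 kcal/mol.

With the class's median instead, -64.3 kcal/mol plus 5.1 kcal/mol makes -59.2 kcal/mol, 0.3 kcal/mol away from the computed -58.9 kcal/mol, inside the class's margin of 0.6 kcal/mol; on this step the class's rule is the closer of the two.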